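`COC(=O)[C:7]1=[CH:8][C@H:4]2[C@H](C)[C@@H](OC)[C@@H:1]1[O:6][C:9]2=O`

The bonds at stake are C4-C9 and C1-O6, in the reaction `COC(=O)[C:7]1=[CH:8][C@H:4]2[C@H](C)[C@@H](OC)[C@@H:1]1[O:6][C:9]2=O>>COC(=O)[C:7]1=[CH:1][C@H](OC)[C@@H](C)[CH:4]=[CH:8]1.O=[C:9]=[O:6]`. As drawn, from left to right, this step is a retro-Diels-Alder loss of carbon dioxide from the bicyclic adduct of a 2-pyrone and an alkene.

Both of these bonds break, and no bond forms between atoms that are apart in the reactant. The reactant is built on a six-membered carbocycle, and a lactone bridge of two atoms joins opposite corners of that ring. Those corners are C1 and C4. O6 is the bridge's ring oxygen, attached to C1, and C9 is its carbonyl carbon, attached to C4. When the bridge leaves, O6, C9 and the carbonyl oxygen on C9 depart as one molecule of carbon dioxide, in which O6-C9 rises to a double bond.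

The carbocycle stays behind, and its bonds are redrawn. The reactant has one ring double bond, C8-C7. In the product C8-C7 drops to a single bond, while C4-C8 and C7-C1 each rise to a double bond. One ring alkene has thus become a cyclohexadiene whose two double bonds are joined through C8-C7.

The reacting atoms bear different groups. C7 carries the methyl ester group, in the reactant and in the product alike, whereas C8 carries a hydrogen. C1 carries a hydrogen besides O6, and its neighbour on the saturated side of the ring is the carbon bearing the methoxy group. C4 carries a hydrogen besides C9, and its neighbour on that side is the carbon bearing the methyl group. These two substituted carbons are bonded to each other, and the drawing leaves both of them saturated, as stereocentres in the reactant and in the product. C1 and C4 are stereocentres in the reactant and alkene carbons in the product, each with one hydrogen. The two breaking bonds therefore stand in different settings: C1-O6 joins carbon to oxygen at a centre next to the ester-bearing C7, and C4-C9 joins carbon to carbon at a centre next to C8.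

How far a bond has come means the share that it has made of its change in Wiberg bond order between the path's two ends; energies are electronic, at B3LYP-D3(BJ)/def2-SVP, in the gas phase, counted from the minimum at the reactant end of the path. The barrier comes to 34.1 kcal/mol, the reaction energy to -4.2 kcal/mol. At the saddle point C4-C9 measures 1.82 Å (bond order 0.56) and C1-O6 measures 2.16 Å (bond order 0.28). On the mean the two breaking bonds have come 55% of their way at the saddle point; the 246 steps of its class computed alike show a median of 54%, eight of ten between 53% and 55%: this step lies at the upper edge of that span, within a point of its end. Of these steps the half with a reaction energy of -9.5 kcal/mol or under has its saddle points at a median of 54%, the other half at 54%: within a point of each other: in this class the two halves do not part; this step is of the less downhill half. Its class beside two others computed alike, in the order of their median reaction energies; each gives that median and the median of how far the bonds have come at the saddle points: 342 steps of the kind an intramolecular Diels-Alder reaction: -36.4 kcal/mol, 35%; this step's own class, 246 steps: -9.5 kcal/mol, 54%; 162 steps of the kind a 1,3-shift of a silyl group from nitrogen to oxygen: +4.6 kcal/mol, 52%. In 0 of every 100 steps of this step's class the bond that stands in C4-C9's place is further along at the saddle point than the one in C1-O6's, in 100 the other way round; in 0 the two are level or no call can be made; in this step C1-O6 is the further along. On a next step of this step's class allow for one point to either side of the class's median: eight of ten or more of its steps lie within that.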